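Start with the two molecules as drawn. In `C[C:8]#[N+:3][O-:2]` the reacting carbon C8 carries a methyl group and is triply bonded to N3, which bears a formal positive charge and holds the negatively charged O2. In `C[C:1](F)=[CH2:4]` the doubly bonded C1 carries a methyl group and a fluorine, while C4 is a plain methylene end. The product `C[C:8]1=[N:3][O:2][C@@:1](C)(F)[CH2:4]1` is a five-membered ring. To get there, C8-C4 forms and O2-C1 forms, so oxygen ends up on the carbon that already bears fluorine and methyl. Along the way C8-N3 drops to a double bond and C4-C1 drops to a single bond. At the transition state the reacting atoms form a ring of five atoms.

How high is the climb to that saddle point? And how does the answer depend on the kind of energy that is quoted for it?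

A convention comes before any number: the level is ωB97M-V/def2-TZVP//B3LYP-D3(BJ)/def2-SVP in the gas phase and the energies are given in electronic energy, unless something else is named; a barrier is counted from the separated molecules. With that settled, the calculation gives a barrier in electronic energy above the separated molecules at ωB97M-V/def2-TZVP//B3LYP-D3(BJ)/def2-SVP in the gas phase that comes to 15.1 kcal/mol.

The next kind of energy brings in the zero-point energy. Zero-point energy is the vibrational energy that a molecule keeps even in its lowest state, because its bonds never stop vibrating. For this step, going from electronic energy to electronic energy with zero-point energy at B3LYP-D3(BJ)/def2-SVP in the gas phase moves the barrier, counted from the separated molecules, by 0.7 kcal/mol, which counts as about the same. The result is a barrier in electronic energy with zero-point energy above the separated molecules at ωB97M-V/def2-TZVP//B3LYP-D3(BJ)/def2-SVP in the gas phase that comes to 15.9 kcal/mol.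

Then comes the thermal step, where going from electronic energy to enthalpy at B3LYP-D3(BJ)/def2-SVP in the gas phase moves the barrier, counted from the separated molecules, by 0.2 kcal/mol, which counts as about the same. The saddle point then has a barrier in enthalpy above the separated molecules at ωB97M-V/def2-TZVP//B3LYP-D3(BJ)/def2-SVP in the gas phase that comes to 15.4 kcal/mol.

What does the free energy do to the picture? Here going from electronic energy to free energy (harmonic, 1 atm) at B3LYP-D3(BJ)/def2-SVP in the gas phase raises the barrier, counted from the separated molecules, by 11.8 kcal/mol. That leaves a barrier in free energy (harmonic, 1 atm) above the separated molecules at ωB97M-V/def2-TZVP//B3LYP-D3(BJ)/def2-SVP in the gas phase that comes to 26.9 kcal/mol.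

The standard state is a further choice for the same saddle point. With the other one, the computed value is a barrier in free energy (harmonic, 1 M) above the separated molecules at ωB97M-V/def2-TZVP//B3LYP-D3(BJ)/def2-SVP in the gas phase that comes to 25.0 kcal/mol.

The soft vibrations can also be handled in another way. In that treatment going from electronic energy to free energy (low modes after Grimme, 1 atm) at B3LYP-D3(BJ)/def2-SVP in the gas phase raises the barrier, counted from the separated molecules, by 12.2 kcal/mol. Quoted so, the step has a barrier in free energy (low modes after Grimme, 1 atm) above the separated molecules at ωB97M-V/def2-TZVP//B3LYP-D3(BJ)/def2-SVP in the gas phase that comes to 27.3 kcal/mol. Changing the standard state within this treatment yields a barrier in free energy (low modes after Grimme, 1 M) above the separated molecules at ωB97M-V/def2-TZVP//B3LYP-D3(BJ)/def2-SVP in the gas phase that comes to 25.4 kcal/mol.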